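We start with the bonds to be made and broken in `FC(F)(F)[C:2]([CH:6]=[CH2:3])=[CH2:8].C[C:1](C(=O)C(F)(F)F)=[CH2:5]>>C[C@@:1]1(C(=O)C(F)(F)F)[CH2:3][CH:6]=[C:2](C(F)(F)F)[CH2:8][CH2:5]1`. Two bonds form, C3-C1 and C8-C5. Each of C1-C5, C3-C6 and C2-C8 drops to a single bond, and C6-C2 rises to a double bond. As drawn, from left to right, this step is a Diels-Alder reaction. The new ring has six atoms, C1, C3, C6, C2, C8 and C5, with the trifluoromethyl group on C2 and the methyl and trifluoroacetyl groups on C1. The transition state we have on the board is exo, with the carbonyl of the trifluoroacetyl group s-cis to the reacting C1-C5 double bond.

Let us write up what we want to know. How high is the barrier? From which starting point do we count it? How far does the number move when we change the level? And what does a solvent model do to it?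

We fix our convention: unless something else is named, an energy here is an electronic energy at ωB97M-V/def2-TZVP on geometries from B3LYP-D3(BJ)/def2-SVP in the gas phase and a barrier is counted from the separated molecules. The calculation arrives at a barrier that comes to 15.7 kcal/mol in electronic energy above the separated molecules at ωB97M-V/def2-TZVP//B3LYP-D3(BJ)/def2-SVP in the gas phase.

Now the starting point. The two partners also form a complex, and that complex is a zero of its own. From there we read a barrier that comes to 19.2 kcal/mol in electronic energy above the complex of the two partners at ωB97M-V/def2-TZVP//B3LYP-D3(BJ)/def2-SVP in the gas phase. How far apart do the two zeros lie? Counted from the complex of the two partners the barrier in electronic energy at B3LYP-D3(BJ)/def2-SVP in the gas phase is 6.2 kcal/mol higher than counted from the separated molecules. The depth of the complex is no sharp number here: in a double-zeta basis close partners borrow each other's basis functions, and that lowers both the complex and the transition state by a few kcal/mol against the separated molecules.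

We turn next to the level of theory, and we keep the structures on the board as they are. Side by side, on the geometries optimised at B3LYP-D3(BJ)/def2-SVP, the saddle point's and those of the minima on both sides, the barrier in electronic energy above the separated molecules in the gas phase comes to 6.7 kcal/mol at B3LYP-D3(BJ)/def2-SVP, 16.6 kcal/mol at B3LYP/6-31G(d), 9.4 kcal/mol at PBE0-D3(BJ)/def2-TZVP, 15.4 kcal/mol at ωB97X-D/def2-TZVP and 15.7 kcal/mol at ωB97M-V/def2-TZVP. We can also write each shift on its own line. With B3LYP-D3(BJ)/def2-SVP as the reference, B3LYP/6-31G(d)//B3LYP-D3(BJ)/def2-SVP gives a barrier, counted from the separated molecules, that is 9.9 kcal/mol higher, in electronic energy in the gas phase. Then, with B3LYP-D3(BJ)/def2-SVP as the reference, PBE0-D3(BJ)/def2-TZVP//B3LYP-D3(BJ)/def2-SVP gives a barrier, counted from the separated molecules, that is 2.7 kcal/mol higher, in electronic energy in the gas phase. And with B3LYP-D3(BJ)/def2-SVP as the reference, ωB97X-D/def2-TZVP//B3LYP-D3(BJ)/def2-SVP gives a barrier, counted from the separated molecules, that is 8.7 kcal/mol higher, in electronic energy in the gas phase.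

The solvent models come at the end of our list. The barrier, counted from the separated molecules, moves by 0.4 kcal/mol on the way from the gas phase into a conductor-like polarizable continuum model of acetonitrile, at B3LYP-D3(BJ)/def2-SVP, in electronic energy: the two values count as about the same. Next, the barrier, counted from the separated molecules, moves by 0.4 kcal/mol on the way from the gas phase into the SMD (solvation model based on density) continuum model of acetonitrile, at B3LYP-D3(BJ)/def2-SVP, in electronic energy: the two values count as about the same. Then, the barrier, counted from the separated molecules, moves by 0.2 kcal/mol on the way from the gas phase into a conductor-like polarizable continuum model of toluene, at B3LYP-D3(BJ)/def2-SVP, in electronic energy: the two values count as about the same. And the barrier, counted from the separated molecules, moves by 0.0 kcal/mol on the way from the gas phase into the SMD (solvation model based on density) continuum model of toluene, at B3LYP-D3(BJ)/def2-SVP, in electronic energy: the two values count as about the same.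

Where does the step lead? We write down a reaction energy that comes to -42.1 kcal/mol in electronic energy between the minima at the two ends of the path at ωB97M-V/def2-TZVP//B3LYP-D3(BJ)/def2-SVP in the gas phase. We add a reaction energy that comes to -38.9 kcal/mol in electronic energy between the minima at the two ends of the path at B3LYP-D3(BJ)/def2-SVP in the gas phase.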